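`C[N+:8](C)([O-:1])[CH2:6]/[CH:7]=[CH:5]/C1CC1>>C[N:8](C)[O:1][C@@H:5](C1CC1)[CH:7]=[CH2:6]` is the cyclopropyl member and `C[N+:8](C)([O-:1])[CH2:6]/[CH:7]=[CH:5]/C1CCC1>>C[N:8](C)[O:1][C@@H:5](C1CCC1)[CH:7]=[CH2:6]` is the cyclobutyl member. Taken from left to right as drawn, each of the two reactions is a [2,3]-Meisenheimer rearrangement of an allylic amine oxide.

Both reactions involve the same labelled atoms: N8, O1, C6, C7 and C5. The left-hand side of each is an amine oxide: N8 bears a formal positive charge and carries two methyl groups, the negatively charged O1 and the methylene carbon C6. C6 is bonded to C7, and C7 is double-bonded to C5. The right-hand side of each is an uncharged molecule in which O1 links N8 to C5, and C5 carries a vinyl group that ends in C6. Between the two sides, the new bond C5-O1 forms and C6-N8 breaks. C7-C6 rises to a double bond and C5-C7 drops to a single bond. C5, an alkene carbon on the left-hand side, is a stereocentre on the right-hand side. The one group that is changed is the ring: a cyclopropyl group in the cyclopropyl member, a cyclobutyl group in the cyclobutyl member. The first ring has three carbon atoms and the second has four. On both sides the ring is bonded directly to C5, one of the atoms whose bonds change.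

A difference of 1.0 kcal/mol or less is too close to call; above that, the lower reaction energy is the more negative or less positive one; right-hand side less left-hand side, taken between the reactant and the product, each at its lowest located minimum: that is either member's reaction energy; the four numbers rest on the structures optimised at B3LYP-D3(BJ)/def2-SVP; what is compared throughout is the electronic reaction energy in the gas phase. At B3LYP/def2-SVP the cyclopropyl member shows a reaction energy of -15.5 kcal/mol, the cyclobutyl member one of -18.1 kcal/mol, so that the cyclobutyl member lies 2.6 kcal/mol lower. The cyclopropyl member has a reaction energy of -14.2 kcal/mol at B3LYP-D3(BJ)/def2-SVP, the cyclobutyl member one of -17.4 kcal/mol; the cyclobutyl member's reaction energy is the lower of the two, by 3.2 kcal/mol. The difference, the cyclobutyl member's reaction energy less the cyclopropyl member's, is what a formal exchange would cost or give: the cyclobutyl member's reaction forwards together with the cyclopropyl member's backwards. The cyclopropyl member's reaction energy shifts by +1.3 kcal/mol between B3LYP/def2-SVP and B3LYP-D3(BJ)/def2-SVP; the cyclobutyl member's shifts by +0.7 kcal/mol; the difference between the two changes by 0.6 kcal/mol, from -2.6 kcal/mol to -3.2 kcal/mol. From 81 reactions of this class 128 pairs were formed and counted: this change of level shifts a reaction energy by 2.2 kcal/mol and the difference within a pair by 0.6 kcal/mol, median sizes; in eight pairs out of ten the difference changes by at most 1.2 kcal/mol; 86 pairs can be ranked at B3LYP/def2-SVP, and at B3LYP-D3(BJ)/def2-SVP the ranking is unchanged in 72, reversed in none and lost, as too close, in 14; the pairs counted for the class include this pair. For one more pair from the class, carry the difference at B3LYP/def2-SVP over unchanged; eight times out of ten the difference at B3LYP-D3(BJ)/def2-SVP lies within 1.2 kcal/mol of that; the lower member stays the lower in 72 of 86 pairs that can be ranked; a difference changes by 0.6 kcal/mol in the median, a reaction energy on its own shifts by 2.2 kcal/mol: at least twice as much; agreement between the two settings is counted; the accuracy of either level is a separate matter. For this pair the rule is off by 0.6 kcal/mol, a miss within the 1.2 kcal/mol that covers eight pairs in ten; and the cyclobutyl member keeps the lower reaction energy from B3LYP/def2-SVP to B3LYP-D3(BJ)/def2-SVP.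

How often such an estimate holds was counted on some computed cases of the class; for further cases it may hold less often.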